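Which bonds have to be made and broken in `C[C:7](C)=[C:8]=O.CC(C)[CH:2]=[C:1]=O>>CC(C)[C@@H:2]1[C:8](=O)[C:7](C)(C)[C:1]1=O`?

The step drawn here, read from left to right, is a [2+2] cycloaddition of two ketenes to a cyclobutane-1,3-dione.

C7-C1 and C8-C2 are the two bonds to be made. None breaks outright: C7-C8 drops to a single bond, and C2-C1 drops to a single bond. In `C[C:7](C)=[C:8]=O`, C7 is the end of the ketene that carries two methyl groups, and C8 is the central carbon, double-bonded to C7 and to its oxygen. In `CC(C)[CH:2]=[C:1]=O`, C2 carries an isopropyl group and one hydrogen, and C1 is the central carbon, double-bonded to C2 and to its oxygen. C7-C1 joins the methyl-bearing end of one ketene to the central carbon of the other, and C8-C2 joins the central carbon of the one to the isopropyl-bearing end of the other. In `CC(C)[CH:2]1[C:8](=O)[C:7](C)(C)[C:1]1=O` these atoms make up a four-membered ring in the sequence C2, C8, C7, C1, and the ketone carbons C8 and C1 are separated by C7 on one side and by C2 on the other.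

One level serves throughout, B3LYP-D3(BJ)/def2-SVP, and the energies are electronic; as its zero a barrier has the separated molecules; nothing was optimised in a solvent model: the gas-phase geometries are kept, and the energy in such a model is computed on them as they are. This step's barrier stands at 11.8 kcal/mol in the gas phase and at 7.1 kcal/mol in a conductor-like polarizable continuum model of acetonitrile, a shift of -4.7 kcal/mol with the change of medium. With 45 steps of this class counted, the median of the shifts is -4.7 kcal/mol, and -6.5 kcal/mol to -3.3 kcal/mol is the span of eight in ten; this step belongs to those counted and lies within that span. As for a further step of this class, the estimate of the barrier in the conductor-like model of acetonitrile is the value in the gas phase less 4.7 kcal/mol, plus or minus 1.8 kcal/mol, the span's greatest distance from the median; such a margin leaves the continuum model's own error aside. For the step at hand, 11.8 kcal/mol less 4.7 kcal/mol gives 7.1 kcal/mol, the very value computed in the conductor-like model of acetonitrile, to the tenth; the barrier in the gas phase, left as it is, lies 4.7 kcal/mol from the value computed in the conductor-like model of acetonitrile.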